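`C[C:4]#[N+:9][CH2-:3].CS[C:6]#[CH:7]>>CS[C:6]1=[CH:7][C:4](C)=[N:9][CH2:3]1`

`C[C:4]#[N+:9][CH2-:3].CC(C)[C:6]#[CH:7]>>CC(C)[C:6]1=[CH:7][C:4](C)=[N:9][CH2:3]1`

As drawn, from left to right, either reaction is a 1,3-dipolar cycloaddition of a nitrile ylide to an alkyne.

One group on C6 is the whole change between the two structures: the methylthio member carries a methylthio group there, attached through sulfur, and the isopropyl member carries an isopropyl group, attached through carbon. In both members the alkyne has C6 at one end and C7, bearing a hydrogen, at the other. The other partner is the same nitrile ylide in both: its methylene end C3 is joined to N9, and N9 is joined to C4, which bears a methyl group. Two bonds form, C4-C7 and C3-C6, and C7-C6 and C4-N9 each drop from a triple bond to a double bond. The changed group stands directly on C6, an atom that gains a bond. Each product is a five-membered ring. Its ring atoms are C3, N9, C4, C7 and C6, and the changed group remains on C6.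

Gaps of 1.0 kcal/mol or less are left uncalled; the geometries come from B3LYP-D3(BJ)/def2-SVP for both levels; either member's barrier starts from the separated molecules; all barriers here are electronic energies in the gas phase.

The barriers at M06-2X/def2-TZVP are 4.9 kcal/mol for the methylthio member and 9.9 kcal/mol for the isopropyl member; the gap is 5.0 kcal/mol, and the lower barrier is the methylthio member's.

At ωB97M-V/def2-TZVP one finds a barrier of 4.8 kcal/mol for the methylthio member and of 9.5 kcal/mol for the isopropyl member: the two lie 4.7 kcal/mol apart, and the methylthio member has the lower barrier.

Between M06-2X/def2-TZVP and ωB97M-V/def2-TZVP the two barriers move by -0.1 kcal/mol (the methylthio member) and -0.4 kcal/mol (the isopropyl member); the gap, the isopropyl member's barrier less the methylthio member's, goes from +5.0 kcal/mol to +4.7 kcal/mol: a move of 0.3 kcal/mol.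

For the 327 pairs counted in this class, which 302 reactions make up, 0.4 kcal/mol is the median size of a barrier's move and 0.2 kcal/mol that of a gap's; eight of ten gaps move by 0.3 kcal/mol or less; of the 203 pairs whose gap is called at M06-2X/def2-TZVP, the order at ωB97M-V/def2-TZVP is the same in 195, the reverse in none and too close to call in 8; this pair is one of those counted.

Where a further pair of the class comes in, carry the gap over from M06-2X/def2-TZVP to ωB97M-V/def2-TZVP unchanged and allow 0.3 kcal/mol, which covers eight cases of ten; a barrier by itself moves by 0.4 kcal/mol in the median, at least twice as far as a gap (0.2 kcal/mol); the 0.3 kcal/mol comes from the spread of the gaps' moves and says nothing of the error of either level.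

With 0.3 kcal/mol, the move of this pair's gap lies within the allowance of 0.3 kcal/mol; the methylthio member has the lower barrier at M06-2X/def2-TZVP and at ωB97M-V/def2-TZVP alike: the order holds.

How often such an estimate holds was counted on some computed cases of the class; for further cases it may hold less often.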